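How high is the barrier of the step below, in which a neutral molecule and a small alkyl halide give two ions? The step as drawn is `C(=N\[H])(/N1C[C@H]2C[N:8](C[C@H]2C1)C)c1nc2c(c(F)ccc2[nH]1)C.[CH3:2][Br:6]>>n1c2c([nH]c1/C(N1C[C@@H]3C[N+:8]([CH3:2])(C[C@@H]3C1)C)=N\[H])ccc(F)c2C.[Br-:6]`.

What happens here is an SN2 attack on an alkyl halide by a tertiary amine.

The substrate contains two fused five-membered rings, each with one nitrogen. One of these nitrogens, N8, bears a methyl group and two ring methylene carbons. The other ring nitrogen belongs to an amidine unit, which carries a benzimidazole with a methyl group and a fluorine. None of the atoms in that unit or in the benzimidazole changes a bond. The two ring-fusion carbons are stereocentres, and their bonds also stay as drawn. In the bromomethane, C2 bears three hydrogens and Br6. Comparing the two sides of the equation gives one new bond, N8-C2, and one lost bond, C2-Br6. In the product, N8 bears four carbons and a formal positive charge, and Br6 is a bromide ion.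

Three questions arise from these structures. How long are the two changing bonds at the saddle point? How close to a straight line do N8, C2 and Br6 stand there? Which partner gives up charge?

For the bromomethane, the calculation places C2-Br6 at 1.95 Å at the reactant end of the path. The optimised saddle point has 2.00 Å for N8-C2 and 2.46 Å for C2-Br6 at the saddle point, with an angle N8-C2-Br6 of 175° at the saddle. On the other side of the step, the computed structure has an N8-C2 separation of 1.50 Å in the path's last minimum.

Lengths alone leave open how much of each bond is present at the saddle point. For that question, bond orders (Wiberg) and charges are those of GFN2-xTB. The saddle point carries a bond order of 0.36 for N8-C2 at the saddle, beside a bond order of 0.57 for C2-Br6.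

Now the charge: which molecule supplies it, and which receives it? The substrate has given up charge at the transition state, and the bromomethane has taken up charge at the transition state.

The opening question remains.

The neural network potential OrbMol v2 yielded structures and energies.

The scale is gas-phase electronic energy, from the separated molecules, save where noted.

For this step, the calculation gives a barrier that comes to 14.2 kcal/mol. A single starting conformer underlies the barrier. The potential was fitted to ωB97M-V/def2-TZVPD.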